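Student: How high is the barrier for `C#[C:6][CH:2](N)[O:4][C:3](C)=O>>N[CH:2]=[O:4].C#[C:6][C:3](C)=O`, and how much does that number depend on the level of theory?

Tutor: Let us begin with the bonds that have to be made and broken. C3-C6 forms, C2-C6 breaks and C3-O4 breaks, while C2-O4 rises to a double bond. Now read the reactant atom by atom. C2 carries the amino group, the alkyne group through C6, and O4. O4 is joined to C3, the carbonyl carbon of the acetyl group. The alkyne group thus changes its carbon partner from C2 to C3, and one molecule becomes two. At the saddle point the reacting atoms C2, O4, C3 and C6 form a ring of four atoms.

That saddle point and the minima on both sides were optimised at B3LYP-D3(BJ)/def2-SVP, in the gas phase. Every other level here is a single point on those geometries. That leaves us some open questions. How high is the barrier at the level of the geometry? What does each of the other levels give for it? How do the two ends of the path stand to one another? And how far from the first barrier does each of the others lie?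

The level is B3LYP-D3(BJ)/def2-SVP in the gas phase and the energies are given in electronic energy, unless something else is named; a barrier is counted from the minimum at the reactant end of the path. Let us take the climb to the saddle point. The calculation finds a barrier in electronic energy above the minimum at the reactant end of the path at B3LYP-D3(BJ)/def2-SVP in the gas phase that comes to 59.2 kcal/mol. The next single point yields a barrier in electronic energy above the minimum at the reactant end of the path at B3LYP/def2-SVP//B3LYP-D3(BJ)/def2-SVP in the gas phase that comes to 60.2 kcal/mol. For the third of our levels, the climb comes out as a barrier in electronic energy above the minimum at the reactant end of the path at ωB97M-V/def2-TZVP//B3LYP-D3(BJ)/def2-SVP in the gas phase that comes to 61.8 kcal/mol.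

Now turn to the two ends of the path, the reactant minimum and the product minimum. Here the calculation has a reaction energy in electronic energy between the minima at the two ends of the path at B3LYP-D3(BJ)/def2-SVP in the gas phase that comes to -2.1 kcal/mol. Beside it stands a reaction energy in electronic energy between the minima at the two ends of the path at B3LYP/def2-SVP//B3LYP-D3(BJ)/def2-SVP in the gas phase that comes to -2.5 kcal/mol. The third entry is a reaction energy in electronic energy between the minima at the two ends of the path at ωB97M-V/def2-TZVP//B3LYP-D3(BJ)/def2-SVP in the gas phase that comes to 1.6 kcal/mol.

That brings us back to your second question, taken one level at a time. Set against B3LYP-D3(BJ)/def2-SVP, B3LYP/def2-SVP//B3LYP-D3(BJ)/def2-SVP moves the barrier, counted from the minimum at the reactant end of the path, by 1.0 kcal/mol, which counts as about the same, both in electronic energy in the gas phase. And for the remaining level, set against B3LYP-D3(BJ)/def2-SVP, ωB97M-V/def2-TZVP//B3LYP-D3(BJ)/def2-SVP raises the barrier, counted from the minimum at the reactant end of the path, by 2.6 kcal/mol, both in electronic energy in the gas phase.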